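Start with what is drawn, before you think about any energy: `Cl/[CH:6]=[CH:7]/[CH:8]=[CH:5]/CCC/[CH:2]=[CH:9]/Cl>>Cl[C@@H:6]1[CH:7]=[CH:8][C@@H:5]2CCC[C@H:2]2[C@@H:9]1Cl`. You will see one chlorine on C6 and another on C9. C5 and C2 are joined through a chain of three methylene groups. What has to change? C6-C9 and C5-C2 form, C7-C8 rises to a double bond, and C6-C7, C8-C5 and C9-C2 each drop to a single bond. The product has a six-membered ring fused to a five-membered ring. The step drawn here, read from left to right, is an intramolecular Diels-Alder reaction. The saddle point we follow has a trans ring fusion.

What would you guess from the structures alone? The forecaster reasoned that the diene would have to turn and the tether would have to fold. It argued that a chain of three carbons would be pulled tight across a trans junction. The forecaster thought the chlorines would do little electronically, and it assumed no strong donor-acceptor pairing would ease the climb. For the overall energy, the forecaster reasoned that two pi bonds traded for two sigma bonds should release plenty, and it expected the new rings to take part of that back.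

Now for numbers. Note first that energies are given in electronic energy at ωB97M-V/def2-TZVP//B3LYP-D3(BJ)/def2-SVP in the gas phase and a barrier is counted from the reactant at its lowest located minimum, unless something else is named. How high is the climb? The calculation arrives at a 30.2 kcal/mol barrier in electronic energy above the reactant at its lowest located minimum at ωB97M-V/def2-TZVP//B3LYP-D3(BJ)/def2-SVP in the gas phase. The blind forecast of 27.0 kcal/mol for the barrier in electronic energy above the reactant at its lowest located minimum at ωB97M-V/def2-TZVP//B3LYP-D3(BJ)/def2-SVP in the gas phase turned out 3.2 kcal/mol too low.

Does the starting point of the count matter? The path begins at a minimum of its own. From there you read a 27.3 kcal/mol barrier in electronic energy above the minimum at the reactant end of the path at ωB97M-V/def2-TZVP//B3LYP-D3(BJ)/def2-SVP in the gas phase.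

Next, keep the structures and change the level. Keeping the structures of the saddle point and of the minima on both sides as B3LYP-D3(BJ)/def2-SVP gave them, the barrier in electronic energy above the reactant at its lowest located minimum in the gas phase is 25.6 kcal/mol at B3LYP-D3(BJ)/def2-SVP, 28.7 kcal/mol at B3LYP-D3(BJ)/def2-TZVP, 27.9 kcal/mol at M06-2X/6-311+G(d,p), 31.1 kcal/mol at ωB97X-D/6-311+G(d,p) and 30.2 kcal/mol at ωB97M-V/def2-TZVP. Take the geometry's own level as your reference: in electronic energy in the gas phase, the change from B3LYP-D3(BJ)/def2-SVP to B3LYP-D3(BJ)/def2-TZVP//B3LYP-D3(BJ)/def2-SVP raises the barrier, counted from the reactant at its lowest located minimum, by 3.1 kcal/mol. Then, in electronic energy in the gas phase, the change from B3LYP-D3(BJ)/def2-SVP to M06-2X/6-311+G(d,p)//B3LYP-D3(BJ)/def2-SVP raises the barrier, counted from the reactant at its lowest located minimum, by 2.3 kcal/mol. And finally, in electronic energy in the gas phase, the change from B3LYP-D3(BJ)/def2-SVP to ωB97X-D/6-311+G(d,p)//B3LYP-D3(BJ)/def2-SVP raises the barrier, counted from the reactant at its lowest located minimum, by 5.5 kcal/mol.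

What about a continuum around the molecule? At B3LYP-D3(BJ)/def2-SVP, in electronic energy, a conductor-like polarizable continuum model of acetonitrile in place of the gas phase moves the barrier, counted from the reactant at its lowest located minimum, by 0.4 kcal/mol: the two values count as about the same. Then, at B3LYP-D3(BJ)/def2-SVP, in electronic energy, the SMD (solvation model based on density) continuum model of acetonitrile in place of the gas phase moves the barrier, counted from the reactant at its lowest located minimum, by 0.5 kcal/mol: the two values count as about the same. Next, at B3LYP-D3(BJ)/def2-SVP, in electronic energy, a conductor-like polarizable continuum model of toluene in place of the gas phase moves the barrier, counted from the reactant at its lowest located minimum, by 0.2 kcal/mol: the two values count as about the same. And finally, at B3LYP-D3(BJ)/def2-SVP, in electronic energy, the SMD (solvation model based on density) continuum model of toluene in place of the gas phase moves the barrier, counted from the reactant at its lowest located minimum, by 0.1 kcal/mol: the two values count as about the same.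

Where does the step lead? It ends at a -36.1 kcal/mol reaction energy in electronic energy between the reactant and the product, each at its lowest located minimum at ωB97M-V/def2-TZVP//B3LYP-D3(BJ)/def2-SVP in the gas phase. The blind forecast of -35.0 kcal/mol for the reaction energy in electronic energy between the reactant and the product, each at its lowest located minimum at ωB97M-V/def2-TZVP//B3LYP-D3(BJ)/def2-SVP in the gas phase turned out 1.1 kcal/mol too high, which counts as a hit. The path shows a -32.5 kcal/mol reaction energy in electronic energy between the minima at the two ends of the path at ωB97M-V/def2-TZVP//B3LYP-D3(BJ)/def2-SVP in the gas phase. It also shows a -26.7 kcal/mol reaction energy in electronic energy between the minima at the two ends of the path at B3LYP-D3(BJ)/def2-SVP in the gas phase.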